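Two bonds have to be made in `[Cl:9][C:1][Cl:5].CC(C)(C)OC(C)(C)[C:4]#[CH:2]>>CC(C)(C)OC(C)(C)[C:4]1=[CH:2][C@@:1]1([Cl:9])[Cl:5]`: C1-C2 and C1-C4, both to the carbon that carries Cl9 and Cl5. Nothing has to be broken as drawn. C2-C4 is drawn triple on the left and double on the right. The step drawn here, read from left to right, is an addition of a singlet carbene to an alkyne (a cyclopropene forms). On the alkyne, C2 is the end carbon with its hydrogen, and C4 carries the quaternary carbon with two methyl groups and the tert-butyl ether oxygen. The product has a three-membered ring holding one double bond, with both chlorines on the ring carbon outside that double bond.

Note to self for later: one saddle point, several honest numbers for its barrier. How high does the saddle point stand, and how far does that height move with the kind of energy being quoted? Does each correction push the same way? How much rests on the treatment of low modes, and how much on the standard state?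

Start with the plain case: what follows is electronic energy at ωB97M-V/def2-TZVP on geometries from B3LYP-D3(BJ)/def2-SVP in the gas phase wherever nothing else is named, with each barrier counted from the separated molecules. The step has a barrier in electronic energy above the separated molecules at ωB97M-V/def2-TZVP//B3LYP-D3(BJ)/def2-SVP in the gas phase that comes to 3.4 kcal/mol.

Zero-point energy comes next, and the saddle point carries a barrier in electronic energy with zero-point energy above the separated molecules at ωB97M-V/def2-TZVP//B3LYP-D3(BJ)/def2-SVP in the gas phase that comes to 4.1 kcal/mol. Going from electronic energy to electronic energy with zero-point energy at B3LYP-D3(BJ)/def2-SVP in the gas phase moves the barrier, counted from the separated molecules, by 0.7 kcal/mol, which counts as about the same.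

Now enthalpy. The enthalpy of activation is the difference in enthalpy between the transition state and the starting molecules, the heat needed to reach the saddle point at constant pressure. The calculation places a barrier in enthalpy above the separated molecules at ωB97M-V/def2-TZVP//B3LYP-D3(BJ)/def2-SVP in the gas phase that comes to 3.9 kcal/mol on this step. Going from electronic energy to enthalpy at B3LYP-D3(BJ)/def2-SVP in the gas phase moves the barrier, counted from the separated molecules, by 0.5 kcal/mol, which counts as about the same.

What happens with free energy, treated the harmonic way? The same saddle point comes with a barrier in free energy (harmonic, 1 atm) above the separated molecules at ωB97M-V/def2-TZVP//B3LYP-D3(BJ)/def2-SVP in the gas phase that comes to 15.5 kcal/mol. Going from electronic energy to free energy (harmonic, 1 atm) at B3LYP-D3(BJ)/def2-SVP in the gas phase raises the barrier, counted from the separated molecules, by 12.1 kcal/mol.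

And the low modes? With low modes after Grimme, the step has a barrier in free energy (low modes after Grimme, 1 atm) above the separated molecules at ωB97M-V/def2-TZVP//B3LYP-D3(BJ)/def2-SVP in the gas phase that comes to 16.7 kcal/mol. Going from electronic energy to free energy (low modes after Grimme, 1 atm) at B3LYP-D3(BJ)/def2-SVP in the gas phase raises the barrier, counted from the separated molecules, by 13.3 kcal/mol.

Last comes the standard state. Changing it while keeping the Grimme treatment gives a barrier in free energy (low modes after Grimme, 1 M) above the separated molecules at ωB97M-V/def2-TZVP//B3LYP-D3(BJ)/def2-SVP in the gas phase that comes to 14.8 kcal/mol. Back on the harmonic treatment, the same change brings a barrier in free energy (harmonic, 1 M) above the separated molecules at ωB97M-V/def2-TZVP//B3LYP-D3(BJ)/def2-SVP in the gas phase that comes to 13.6 kcal/mol.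

Where does the step lead? The path closes with a -65.8 kcal/mol reaction energy in electronic energy between the minima at the two ends of the path at ωB97M-V/def2-TZVP//B3LYP-D3(BJ)/def2-SVP in the gas phase. The same two minima also show a -70.4 kcal/mol reaction energy in electronic energy between the minima at the two ends of the path at B3LYP-D3(BJ)/def2-SVP in the gas phase.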